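Which groups stand on the reacting atoms? The step as drawn runs `COC(=O)C[C:1]#[C:6][CH2:8][O:4][S:7]c1ccccc1>>COC(=O)C[C:1](=[C:6]=[CH2:8])[S@:7](c1ccccc1)=[O:4]`.

On the left, S7 carries a phenyl ring and is bonded to O4. O4 is bonded to C8, a methylene carbon, and C8 is joined to C6. C6 is triple-bonded to C1. C1 carries a second methylene group, and that group leads on to the ester group. The ester group therefore stands one carbon away from the alkyne. On the right, the phenyl ring is still on S7 and O4 is still on S7. S7 now stands on C1, and C1, C6 and C8 make up the allene, with C8 as its methylene end.

As drawn, from left to right, this step is a [2,3]-sigmatropic rearrangement of a propargylic sulfenate to an allenyl sulfoxide.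

Which bonds must change? C1-S7 forms and C8-O4 breaks. C6-C8 gains double-bond character, and O4-S7 gains double-bond character. At the transition state, C1, C6, C8, O4 and S7 form a ring of five atoms.

What could be foreseen from these structures? The forecaster reasoned that bond breaking and bond making were coupled in one cyclic transition state. It expected this coupling to hold the barrier down. The forecaster thought the phenyl ring should raise the barrier slightly against an alkyl sulfenate. The forecaster judged that the ester-bearing methylene would barely touch the event. For the energy of the step, the forecaster argued that a weak sulfur-oxygen single bond would give way to a strong sulfur-oxygen double bond. It expected the change from alkyne to allene to cost some energy. The forecaster concluded that the step should run clearly downhill.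

How high is the climb? The level is ωB97M-V/def2-TZVP//B3LYP-D3(BJ)/def2-SVP in the gas phase, the energies are given in electronic energy and a barrier is counted from the reactant at its lowest located minimum, unless something else is named. The calculation arrives at a barrier that comes to 23.0 kcal/mol in electronic energy above the reactant at its lowest located minimum at ωB97M-V/def2-TZVP//B3LYP-D3(BJ)/def2-SVP in the gas phase. The blind forecast of 17.0 kcal/mol for the barrier in electronic energy above the reactant at its lowest located minimum at ωB97M-V/def2-TZVP//B3LYP-D3(BJ)/def2-SVP in the gas phase lies 6.0 kcal/mol under the calculated value.

What happens to that figure at other levels? Keeping the structures of the saddle point and of the minima on both sides as B3LYP-D3(BJ)/def2-SVP gave them, the barrier in electronic energy above the reactant at its lowest located minimum in the gas phase is 21.4 kcal/mol at B3LYP-D3(BJ)/def2-SVP, 17.1 kcal/mol at PBE0-D3(BJ)/def2-TZVP, 26.4 kcal/mol at ωB97X-D/6-311+G(d,p) and 23.0 kcal/mol at ωB97M-V/def2-TZVP. Against the geometry's own level, going from B3LYP-D3(BJ)/def2-SVP to PBE0-D3(BJ)/def2-TZVP//B3LYP-D3(BJ)/def2-SVP, in electronic energy in the gas phase, lowers the barrier, counted from the reactant at its lowest located minimum, by 4.3 kcal/mol. In the same comparison, going from B3LYP-D3(BJ)/def2-SVP to ωB97X-D/6-311+G(d,p)//B3LYP-D3(BJ)/def2-SVP, in electronic energy in the gas phase, raises the barrier, counted from the reactant at its lowest located minimum, by 5.0 kcal/mol.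

Solvent comes last. Going from the gas phase to a conductor-like polarizable continuum model of acetonitrile at B3LYP-D3(BJ)/def2-SVP, in electronic energy, raises the barrier, counted from the reactant at its lowest located minimum, by 1.1 kcal/mol. With the other model of that solvent, going from the gas phase to the SMD (solvation model based on density) continuum model of acetonitrile at B3LYP-D3(BJ)/def2-SVP, in electronic energy, raises the barrier, counted from the reactant at its lowest located minimum, by 1.5 kcal/mol. For the second solvent, going from the gas phase to a conductor-like polarizable continuum model of toluene at B3LYP-D3(BJ)/def2-SVP, in electronic energy, moves the barrier, counted from the reactant at its lowest located minimum, by 0.6 kcal/mol: the two values count as about the same. With its other model, going from the gas phase to the SMD (solvation model based on density) continuum model of toluene at B3LYP-D3(BJ)/def2-SVP, in electronic energy, moves the barrier, counted from the reactant at its lowest located minimum, by 0.7 kcal/mol: the two values count as about the same.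

Where does the step lead? The path has a reaction energy of 0.0 kcal/mol in electronic energy between the minima at the two ends of the path at ωB97M-V/def2-TZVP//B3LYP-D3(BJ)/def2-SVP in the gas phase. It also has a reaction energy of 8.4 kcal/mol in electronic energy between the minima at the two ends of the path at B3LYP-D3(BJ)/def2-SVP in the gas phase. The step has a reaction energy of -3.6 kcal/mol in electronic energy between the reactant and the product, each at its lowest located minimum at ωB97M-V/def2-TZVP//B3LYP-D3(BJ)/def2-SVP in the gas phase. The blind forecast of -18.0 kcal/mol for the reaction energy in electronic energy between the reactant and the product, each at its lowest located minimum at ωB97M-V/def2-TZVP//B3LYP-D3(BJ)/def2-SVP in the gas phase lies 14.4 kcal/mol under the calculated value.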